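What can the drawing alone settle? In `Br[C:4]([CH:5]=[CH2:6])=[CH2:9]` bromine sits on C4, and the methylene end C9 is attached to that same carbon. The other methylene end, C6, sits on C5, which carries one hydrogen. In `Clc1ccc(C[CH:7]=[O:8])cc1` the aldehyde carbon C7 is double-bonded to O8 and joined through a methylene group to the chlorinated benzene ring.

That makes two methylene ends and two ends of a carbonyl group. Which goes to which? In the para pairing, drawn as `Br[C:4]([CH:5]=[CH2:6])=[CH2:9].Clc1ccc(C[CH:7]=[O:8])cc1>>Clc1ccc(C[C@@H:7]2[CH2:6][CH:5]=[C:4](Br)[CH2:9][O:8]2)cc1`, C6-C7 forms and C9-O8 forms, and the six-membered ring of `Clc1ccc(C[C@@H:7]2[CH2:6][CH:5]=[C:4](Br)[CH2:9][O:8]2)cc1` closes. Bromine then stands on a ring carbon bonded to the methylene that holds the oxygen. On the endo para path C7-O8, C4-C9 and C5-C6 drop to single bonds and C5-C4 rises to a double bond. In the meta pairing, drawn as `Br[C:4]([CH:5]=[CH2:6])=[CH2:9].Clc1ccc(C[CH:7]=[O:8])cc1>>Clc1ccc(C[C@@H:7]2[CH2:9][C:4](Br)=[CH:5][CH2:6][O:8]2)cc1`, C9-C7 forms and C6-O8 forms, giving `Clc1ccc(C[C@@H:7]2[CH2:9][C:4](Br)=[CH:5][CH2:6][O:8]2)cc1`, where C9 lies between C7 and the bromine-bearing C4. Each pairing goes by two names, endo and exo, and within a pairing the drawn bonds are shared, which leaves four paths to examine.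

A sceptic needs three things answered. How long are the new bonds at each transition state? How high is each barrier? Can the endo and exo forms of a pairing be told apart at all?

Distances come before any energy. For the para pairing, the calculation finds C6-C7 at 2.04 Å and C9-O8 at 2.04 Å at the transition state of the endo para path. For the meta pairing the optimised structures have C9-C7 at 2.08 Å and C6-O8 at 2.01 Å at the transition state of the endo meta path, and C9-C7 at 2.03 Å and C6-O8 at 2.07 Å at the transition state of the exo meta path. The para pairing returns with C6-C7 at 2.06 Å and C9-O8 at 2.02 Å at the transition state of the exo para path.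

Where do these structures lie along the path, and how is charge shared out in them? Both questions rest on these terms: charges are IAO charges and bond orders are Wiberg bond orders in the IAO basis, at B3LYP-D3(BJ)/def2-SVP. On position, the transition state is central in all four paths.

What charge do the two methylene ends carry? The optimised structures place -0.29 e on C6 at the transition state of the endo para path and -0.13 e on C9. The meta pairing shows -0.31 e on C9 at the transition state of the endo meta path and -0.12 e on C6. Its exo form has -0.30 e on C9 at the transition state of the exo meta path and -0.12 e on C6. The remaining structure carries -0.29 e on C6 at the transition state of the exo para path and -0.13 e on C9.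

Now the heights, all counted from one common start. One convention comes ahead of any energy: unless the sentence names something else, read every energy as electronic energy at ωB97M-V/def2-TZVP on geometries from B3LYP-D3(BJ)/def2-SVP in the gas phase and every barrier as measured from the separated molecules. The calculation has a barrier on the endo para path of 24.3 kcal/mol in electronic energy above the separated molecules at ωB97M-V/def2-TZVP//B3LYP-D3(BJ)/def2-SVP in the gas phase. Next comes a barrier on the endo meta path of 23.4 kcal/mol in electronic energy above the separated molecules at ωB97M-V/def2-TZVP//B3LYP-D3(BJ)/def2-SVP in the gas phase. The third path comes to a barrier on the exo meta path of 23.1 kcal/mol in electronic energy above the separated molecules at ωB97M-V/def2-TZVP//B3LYP-D3(BJ)/def2-SVP in the gas phase. The remaining path has a barrier on the exo para path of 25.4 kcal/mol in electronic energy above the separated molecules at ωB97M-V/def2-TZVP//B3LYP-D3(BJ)/def2-SVP in the gas phase.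

Can the two meta paths be told apart? The barrier in electronic energy above the separated molecules at ωB97M-V/def2-TZVP//B3LYP-D3(BJ)/def2-SVP in the gas phase of the exo meta path and that of the endo meta path lie 0.3 kcal/mol apart, which counts as about the same. Accordingly, the exo meta path and the endo meta path lie too close to name a winner.

And the para paths, set beside the exo meta path? From the exo meta path to the endo para path the barrier in electronic energy above the separated molecules at ωB97M-V/def2-TZVP//B3LYP-D3(BJ)/def2-SVP in the gas phase goes up by 1.2 kcal/mol, from 23.1 kcal/mol to 24.3 kcal/mol. From the exo meta path to the exo para path the barrier in electronic energy above the separated molecules at ωB97M-V/def2-TZVP//B3LYP-D3(BJ)/def2-SVP in the gas phase goes up by 2.3 kcal/mol, from 23.1 kcal/mol to 25.4 kcal/mol.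

Do the endo and exo forms of the para pairing differ? The barrier in electronic energy above the separated molecules at ωB97M-V/def2-TZVP//B3LYP-D3(BJ)/def2-SVP in the gas phase on the exo para path, 25.4 kcal/mol, is higher than that on the endo para path, 24.3 kcal/mol. Across all four, the highest barrier in electronic energy above the separated molecules at ωB97M-V/def2-TZVP//B3LYP-D3(BJ)/def2-SVP in the gas phase in the series is 25.4 kcal/mol, on the exo para path. The series as a whole shows a range of 2.3 kcal/mol between the lowest and the highest value of the barrier in electronic energy above the separated molecules at ωB97M-V/def2-TZVP//B3LYP-D3(BJ)/def2-SVP in the gas phase in the series.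

One question remains: do the two sides of the reaction separate the paths? In rising order of the reaction energy in electronic energy between the separate, relaxed molecules of the two sides at ωB97M-V/def2-TZVP//B3LYP-D3(BJ)/def2-SVP in the gas phase: the exo meta path, -30.2 kcal/mol, and the endo para path, -30.1 kcal/mol, and the endo meta path, -30.0 kcal/mol, and the exo para path, -29.9 kcal/mol, about the same.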